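Start with the drawn structures: `c1ccccc1C(=O)/[CH:7]=[CH:5]/c1ccc(n(C)n1)=O.C1[CH:3]=[CH:9][CH:6]=[CH:8]1.C(F)(c1cc(C(F)(F)F)cc(NC(=S)Nc2cc(C(F)(F)F)cc(C(F)(F)F)c2)c1)(F)F>>[CH:6]1=[CH:9][C@@H:3]2C[C@H:8]1[C@H:5]([C@@H:7]2C(c1ccccc1)=O)c1nn(c(=O)cc1)C.C(F)(F)(F)c1cc(C(F)(F)F)cc(NC(Nc2cc(C(F)(F)F)cc(C(F)(F)F)c2)=S)c1`. On the left stand the substrate, the cyclopentadiene and the diaryl thiourea. In the substrate, C5 and C7 share a double bond. C5 carries the ring with the methylated nitrogen and C7 carries the benzoyl group. In the cyclopentadiene, C8-C6 and C9-C3 are the double bonds, C6-C9 is the single bond between them, and a methylene group joins C8 to C3. On the right, C5-C8 and C7-C3 form. C5-C7, C8-C6 and C9-C3 each drop to a single bond, and C6-C9 turns into a double bond. The methylene group now bridges C3 and C8. The diaryl thiourea is drawn the same on both sides. Read left to right, the step is a Diels-Alder reaction of an unsaturated carbonyl compound with a thiourea beside it.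

The forecaster saw the structures, the changing bonds, the method and what was asked, but no number. The forecaster reasoned that the thiourea would bind the ketone oxygen through its two nitrogen-hydrogen groups. It reasoned that this binding would put the greatest electrophilic character on C5 as the carbon beta to the carbonyl. The forecaster thought the ring on C5 would add some competing pull toward C7, but it judged that the benzoyl group should dominate. The forecaster expected C5-C8 to be much closer to a bond than C7-C3 at the saddle. It expected that difference to be marked but short of two separate steps. The forecaster assumed that an uncatalyzed addition of this type would set the baseline for the barrier, and it reasoned that activation by the thiourea should take something off that baseline.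

Now the energies. The scale is gas-phase electronic energy, from the reactant-side minimum; at the reactant end the molecules lie together as a single complex. The neural network potential OrbMol v2 produced both geometries and energies. The potential imitates ωB97M-V with def2-TZVPD. Energies and geometries both include a correction from a small network trained on like steps at the potential's target DFT level. The climb comes out as an activation barrier of 14.9 kcal/mol. The blind guess of 13.0 kcal/mol for the barrier came out 1.9 kcal/mol too low. For the step overall, the computation yields an energy of reaction of -20.9 kcal/mol, between the minima at either end, the products lying together as one complex. The two new bonds measure a C5-C8 distance of 1.57 Å at the product end of the path and a C7-C3 distance of 1.58 Å at the product end of the path. One arrangement and conformer of the partners was followed, and a lower one is not ruled out.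

Next, the saddle point itself. GFN2-xTB yielded the bond orders, of Wiberg's kind. The forming bonds show a C5-C8 bond order of 0.39 in the transition structure and a C7-C3 bond order of 0.20. The substrate's double bond stands at a C5-C7 bond order of 1.38. Across the four diene carbons the structure has a C8-C6 bond order of 1.41, a C6-C9 bond order of 1.39 and a C9-C3 bond order of 1.51.

Distances now. The optimised structure has C5-C8 measuring 2.06 Å in the transition state. The guess of 2.08 Å for C5-C8 turned out 0.02 Å too long. The other forming bond shows C7-C3 at 2.43 Å at the saddle point. The forecast of 2.65 Å for C7-C3 was 0.22 Å too long. Not drawn is a hydrogen bond at all three points, from a hydrogen on nitrogen of the diaryl thiourea to a carbonyl oxygen (two bonds from C7). Not drawn is a hydrogen bond at all three points, from another hydrogen on nitrogen of the diaryl thiourea to a carbonyl oxygen (two bonds from C7). The carbonyl group on the alkene lies under the diene (endo), and the other approach is not told here.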